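The reaction as drawn, `[CH2:2]=[N+:5]=[N-:4].Fc1c(F)c(F)c([C:3]#[CH:6])c(F)c1F>>Fc1c(F)c(F)c([C:3]2=[CH:6][CH2:2][N:5]=[N:4]2)c(F)c1F`, has a pentafluorophenyl group on C3 of the alkyne, while C6, the other end of the triple bond, carries one hydrogen. The aryl ring bears fluorine on all five carbons that are free to take a substituent, and two of these fluorines stand on the ring carbons flanking the carbon joined to C3. The second molecule is diazomethane, a chain of three atoms. Its carbon, C2, carries two hydrogens and no other group, and it is double-bonded to N5, the central nitrogen, which bears the formal positive charge. N5 is in turn double-bonded to N4, the terminal nitrogen, which bears the formal negative charge and has no substituent. The two ends of this chain add across the triple bond, in the orientation that brings N4 to the aryl-bearing carbon. C2-C6 forms between the diazo carbon and the alkyne carbon that carries hydrogen, and N4-C3 forms between the terminal nitrogen and the carbon that carries the aryl group. C2-N5 drops to a single bond, and C6-C3 drops to a double bond. The product is a neutral ring of five atoms, in which C2 is a methylene carbon between C6 and N5, and C3 holds the aryl group between C6 and N4.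

A card (the numbers of one class's reactions, counted together) of this reaction's class rests on 48 reactions that we have computed ourselves; each is, as drawn, a 1,3-dipolar cycloaddition of a diazo compound to an alkyne; they all pair a diazo compound with a terminal alkyne; the card takes, of each reaction, the path that bonds the substituted carbon of the alkyne to the nitrogen end of the dipole. The card's members are told apart by the group on the diazo carbon and the group on the triple bond; no other drawn feature differs among them. The level is ωB97M-V/def2-TZVP//B3LYP-D3(BJ)/def2-SVP in the gas phase, the energies are electronic, and a barrier counts from the separated molecules. Half of the card's barriers lie under 15.1 kcal/mol, half over it; the middle eight tenths reach from 11.1 kcal/mol to 18.4 kcal/mol. As an estimate for a member left out, the median of the others has a mean absolute error of 2.2 kcal/mol; for 44% of the members it lies within two kcal/mol. Without this reaction in the count the card's median, its estimate, is 15.2 kcal/mol. Computed for this reaction itself, the barrier is 13.9 kcal/mol. Of the card's barriers eight in ten fill a range, and this one lies inside it. The estimate missed by 1.3 kcal/mol, too high; that is smaller than the card's mean error of 2.2 kcal/mol. At the saddle point, eight of ten of the card's reactions show C2-C6 at 2.15 Å to 2.25 Å; estimate 2.21 Å, calculation 2.16 Å; eight of ten of the card's reactions show N4-C3 at 2.30 Å to 2.54 Å; estimate 2.38 Å, calculation 2.52 Å.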